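In the azide `[N-:5]=[N+:1]=[N:3]c1cccc(Cl)c1` an aryl ring sits on N3, the terminal nitrogen N5 carries no group at all, and N1 between them bears the formal positive charge. In the alkyne `[CH:8]#[C:7]C1CC1` a cyclopropyl ring sits on C7, and C8, the other end of the triple bond, carries hydrogen. The whole change is drawn as `Clc1cccc([N:3]=[N+:1]=[N-:5])c1.C1CC1[C:7]#[CH:8]>>Clc1cccc(-[n:3]2[n:1][n:5][cH:8][c:7]2C2CC2)c1`. Two bonds form, N3-C7 and N5-C8. The product `Clc1cccc(-n2nncc2C2CC2)c1` carries a new ring of five atoms, three of them nitrogen and two of them carbon. In that ring the nitrogen bearing the aryl group stands beside the carbon bearing the cyclopropyl ring.

All five members share this alkyne and these two new bonds. What differs is the group on N3, and every one of these groups is an aryl ring, so the place to read from is the ring carbon bonded to N3. In `[N-:5]=[N+:1]=[N:3]c1ccccc1Cl`, the 2-chlorophenyl member, a chlorine stands one ring bond from that carbon. In `[N-:5]=[N+:1]=[N:3]c1c(F)c(F)c(F)c(F)c1F`, the pentafluorophenyl member, fluorine occupies all five remaining ring positions, and both neighbouring carbons carry a halogen. These two form one group, with a halogen directly beside the carbon holding N3. In a second group the substituent stands two ring bonds away: the chlorine of the 3-chlorophenyl member drawn above, and the cyano group of `N#Cc1cccc([N:3]=[N+:1]=[N-:5])c1`, the 3-cyanophenyl member. In `N#Cc1ccc([N:3]=[N+:1]=[N-:5])cc1`, the 4-cyanophenyl member, the cyano group stands three ring bonds away. Every one of these substituents sits on the aryl ring, and none is bonded to N3, N1, N5, C7 or C8.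

Three questions are open. How high is the barrier in each member? How far have the two new bonds come at the transition state, and how evenly? And does the reaction energy change from member to member along with the barrier?

Energies come first. The level is ωB97M-V/def2-TZVP//B3LYP-D3(BJ)/def2-SVP in the gas phase, the energies are given in electronic energy and a barrier is counted from the separated molecules, unless something else is named. How high, then, are the five barriers? In rising order of the barrier in electronic energy above the separated molecules at ωB97M-V/def2-TZVP//B3LYP-D3(BJ)/def2-SVP in the gas phase: the pentafluorophenyl member, 16.6 kcal/mol, and the 2-chlorophenyl member, 17.3 kcal/mol, about the same; the 3-cyanophenyl member, 18.7 kcal/mol, and the 4-cyanophenyl member, 18.8 kcal/mol, and the 3-chlorophenyl member, 19.1 kcal/mol, about the same. The five values span a range of 2.5 kcal/mol between the lowest and the highest value of the barrier in electronic energy above the separated molecules at ωB97M-V/def2-TZVP//B3LYP-D3(BJ)/def2-SVP in the gas phase in the series. Beside it stands a range of 2.4 kcal/mol between the lowest and the highest value of the barrier in electronic energy above the separated molecules at B3LYP-D3(BJ)/def2-SVP in the gas phase in the series.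

Now the transition states. The bond orders are of Wiberg's kind, in the IAO basis, at B3LYP-D3(BJ)/def2-SVP. How far along the path does the saddle point lie? The transition state is early in all five members. In the member drawn at the outset, the two forming bonds have made 22% of their change in bond order on average at the transition state of the 3-chlorophenyl member. Bond by bond, N3-C7 stands at 18% of its change in bond order, and N5-C8 stands at 26% of its change in bond order. With a chlorine on the neighbouring ring carbon, N3-C7 stands at 19% of its change in bond order at the transition state of the 2-chlorophenyl member, and N5-C8 stands at 26% of its change in bond order. With the cyano group three ring bonds away, N3-C7 stands at 17% of its change in bond order at the transition state of the 4-cyanophenyl member, and N5-C8 stands at 27% of its change in bond order.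

What do the optimised structures give for one of the new bonds? The saddle points of the cyano pair show an N5-C8 distance of 2.06 Å and an N5-C8 distance of 2.06 Å at the transition state of the 3-cyanophenyl member. Those of the halogen-bearing members show an N5-C8 distance of 2.08 Å at the transition state of the pentafluorophenyl member, an N5-C8 distance of 2.08 Å at the transition state of the 3-chlorophenyl member and an N5-C8 distance of 2.08 Å at the transition state of the 2-chlorophenyl member.

How evenly do the two bonds change? The two chlorine-bearing members come to a synchronicity of 0.82 at the transition state of the 3-chlorophenyl member and a synchronicity of 0.84 at the transition state of the 2-chlorophenyl member. The cyano pair comes to a synchronicity of 0.80 at the transition state of the 4-cyanophenyl member and a synchronicity of 0.79 at the transition state of the 3-cyanophenyl member. The ring with five fluorines has a synchronicity of 0.81 at the transition state of the pentafluorophenyl member.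

Now the reaction energies. With a chlorine on the ring carbon beside the one holding N3, the ring closure has a reaction energy of -73.9 kcal/mol in electronic energy between the separate, relaxed molecules of the two sides at ωB97M-V/def2-TZVP//B3LYP-D3(BJ)/def2-SVP in the gas phase for the 2-chlorophenyl member. With the chlorine two ring bonds away, the calculation gives a reaction energy of -71.1 kcal/mol in electronic energy between the separate, relaxed molecules of the two sides at ωB97M-V/def2-TZVP//B3LYP-D3(BJ)/def2-SVP in the gas phase for the 3-chlorophenyl member. Fluorine on all five positions brings a reaction energy of -72.2 kcal/mol in electronic energy between the separate, relaxed molecules of the two sides at ωB97M-V/def2-TZVP//B3LYP-D3(BJ)/def2-SVP in the gas phase for the pentafluorophenyl member. The cyano group three ring bonds away goes with a reaction energy of -70.7 kcal/mol in electronic energy between the separate, relaxed molecules of the two sides at ωB97M-V/def2-TZVP//B3LYP-D3(BJ)/def2-SVP in the gas phase for the 4-cyanophenyl member. Two ring bonds away, the same group comes to a reaction energy of -71.2 kcal/mol in electronic energy between the separate, relaxed molecules of the two sides at ωB97M-V/def2-TZVP//B3LYP-D3(BJ)/def2-SVP in the gas phase for the 3-cyanophenyl member. Does the reaction energy go along with the barrier here?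

Among the five members, in every pair that differs in both, the lower barrier in electronic energy above the separated molecules at ωB97M-V/def2-TZVP//B3LYP-D3(BJ)/def2-SVP in the gas phase goes with the lower reaction energy between the separate, relaxed molecules of the two sides; in one further pair the barrier differs though the reaction energy does not.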